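Start with the drawing: `O=C[C:5]#[N+:9][S-:6].CC(=O)c1ccc([C:8]#[CH:3])cc1>>CC(=O)c1ccc(-[c:8]2[s:6][n:9][c:5](C=O)[cH:3]2)cc1`. Partner A is `O=C[C:5]#[N+:9][S-:6]`, which bears C5, S6 and N9, and partner B is `[CH:3]#[C:8]c1ccc(C(C)=O)cc1`, which bears C3 and C8. What sits on the reacting atoms? C5 carries a formyl group and is triple-bonded to N9. N9 in turn holds S6, with a formal positive charge on N9 and a formal negative charge on S6. On partner B, C3 is the terminal alkyne carbon and bears one hydrogen. C8, its neighbour across the triple bond, bears a benzene ring, and an acetyl group sits on that ring opposite the alkyne.

As drawn, from left to right, this step is a 1,3-dipolar cycloaddition of a nitrile sulfide to an alkyne.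

Which bonds have to form? C5-C3 forms and S6-C8 forms, so two new bonds join the partners. The product carries a five-membered ring of sulfur, nitrogen and three carbons, and the formyl and aryl groups stay on as its substituents.

What would you expect from these structures alone? The forecaster reasoned that the formyl group would withdraw electron density and lower the empty orbital of partner A. It expected that orbital to be concentrated on C5. The forecaster assumed that the filled orbital of partner B would have its larger coefficient on the terminal carbon C3. The forecaster concluded that C5-C3 should run ahead of S6-C8 at the transition state. A sulfur-carbon bond was thought to be intrinsically longer, so S6-C8 should lag and stay long. The forecaster guessed a distance for each forming bond on these lines. The forecaster argued that the formyl group and the conjugated alkyne should keep the orbital gap small. Loss of linearity in partner A should still cost something, and the forecaster guessed a barrier from that balance.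

Now go to the saddle point. How long are the two forming bonds there? The optimised structure has lengths of 2.15 Å for C5-C3 and 3.43 Å for S6-C8 at the transition state. For comparison, the ring in the product has a C5-C3 distance of 1.43 Å at the product end of the path and an S6-C8 distance of 1.75 Å. The blind forecast of 2.25 Å for C5-C3 at the transition state was 0.10 Å too long, which counts as a hit. The forecast of 2.55 Å for S6-C8 was 0.88 Å too short.

How far has each bond come? The bond orders are of Wiberg's kind, in the IAO basis and the charges are IAO charges, at B3LYP-D3(BJ)/def2-SVP. C5-C3 has made 21% of its change in bond order at the transition state, and S6-C8 has made 8% of its change in bond order. The bond order of C5-C3 at the transition state, 0.26, is larger than that of S6-C8, 0.10. Along the path S6-C8 lags behind C5-C3. The blind forecast that C5-C3 would be further along than S6-C8 at the transition state has the numbers leaning in its favour: they put C5-C3 ahead, though not by enough on every measure for a firm call.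

Where on the path does this point lie? The transition state is early, and the path runs in one stage.

Now the energies. What follows is electronic energy at ωB97X-D/def2-TZVP on geometries from B3LYP-D3(BJ)/def2-SVP in the gas phase wherever nothing else is named, with each barrier counted from the complex of the two partners. How high is the step? The calculation gives a 10.2 kcal/mol barrier in electronic energy above the complex of the two partners at ωB97X-D/def2-TZVP//B3LYP-D3(BJ)/def2-SVP in the gas phase. The blind forecast of 12.0 kcal/mol for the barrier in electronic energy above the complex of the two partners at ωB97X-D/def2-TZVP//B3LYP-D3(BJ)/def2-SVP in the gas phase was 1.8 kcal/mol too high, which counts as a hit.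

What does it cost to bend each partner into shape? The electronic distortion energy of partner A at B3LYP-D3(BJ)/def2-SVP in the gas phase, 7.5 kcal/mol, is larger than that of partner B, 3.2 kcal/mol. Set against these costs stands an electronic interaction energy of -11.6 kcal/mol between the two distorted partners at the transition state at B3LYP-D3(BJ)/def2-SVP in the gas phase.

And where does the step end? It ends at a reaction energy of -88.6 kcal/mol in electronic energy between the minima at the two ends of the path at ωB97X-D/def2-TZVP//B3LYP-D3(BJ)/def2-SVP in the gas phase.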